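Question: in the step `CCC(=O)[C@:4]1(CC)[CH2:6][C:8](=O)[O:7]1>>CCC(=O)[C:4](CC)=[CH2:6].O=[C:8]=[O:7]`, which bonds change between which atoms, and where does the shift of its barrier stand within its class?

The step drawn here, read from left to right, is a loss of carbon dioxide from a beta-lactone ([2+2] cycloreversion to an alkene).

C4 of the reactant `CCC(=O)[C@:4]1(CC)[CH2:6][C:8](=O)[O:7]1` carries an ethyl group and a propanoyl group, whose ketone carbonyl carbon is bonded directly to C4. C4 is a stereocentre as drawn. Next to it stands C6, a methylene carbon with two hydrogens, and C6 is bonded in turn to C8, the lactone carbonyl carbon, which bears a doubly bonded oxygen outside the ring. O7 is the ring oxygen, singly bonded to both C8 and C4, and these four atoms make up a four-membered ring. Two ring bonds break: C6-C8 and C4-O7. C4-C6 rises to a double bond, which gives `[CH2:6]=[C:4](CC)C(=O)CC`, a ketone whose carbonyl carbon is attached to the alkene carbon C4, with C6 as the methylene end. O7-C8 rises to a double bond, and C8 with its two oxygens makes up `O=C=O`.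

A barrier is counted from the reactant at its lowest located minimum; the structures are the gas-phase ones throughout, and a solvent model is laid on them in single-point calculations; the barriers told here are electronic energies, all at B3LYP-D3(BJ)/def2-SVP. For this step a barrier of 34.7 kcal/mol in the gas phase stands beside one of 34.1 kcal/mol in a conductor-like polarizable continuum model of toluene: the change of medium shifts the barrier by -0.6 kcal/mol. Among the steps counted for the class, 172 in all, the shifts centre on a median of -2.1 kcal/mol, with eight of ten inside -3.5 kcal/mol to -0.3 kcal/mol; this step, itself counted, lies within that span. When a further step of the class is taken up, take 2.1 kcal/mol off its barrier in the gas phase to estimate the one in the conductor-like model of toluene, plus or minus 1.8 kcal/mol, the span's greatest distance from the median; the margin is as wide as the shift scatters in the class and says nothing of a model's accuracy; the margin of this class is larger than half of its median shift (1.8 kcal/mol against 2.1 kcal/mol): in eight of ten counted steps the barrier shifts the same way, by -3.5 kcal/mol at one end and -0.3 kcal/mol at the other. Worked through for this step, 34.7 kcal/mol less 2.1 kcal/mol equals 32.6 kcal/mol, and the calculation in the conductor-like model of toluene has 34.1 kcal/mol; the two lie 1.5 kcal/mol apart, inside the margin; had nothing been taken off, only 0.6 kcal/mol would lie between the two: this step is served better without the rule.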